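`[H]/N=[N:7]/[C:5](=C)/[C:8](N)=[N:6]/C`

Look for the bonds to make and to break among N7, C5, C8 and N6 in this reaction: `[H]/N=[N:7]/[C:5](=C)/[C:8](N)=[N:6]/C>>[H]/N=[N:7]/[N:6](C)[C:8](N)=[C:5]=C`. The bonds that change in this step: a nitrogen-nitrogen bond forms, a carbon-nitrogen bond breaks, a carbon-carbon single bond becomes a double bond and a carbon-nitrogen double bond becomes a single bond; the members of its class, steps that start from one molecule, drawn from a public data set and recomputed here, share this pattern. Of a structure only the changing bonds, and which of them have an atom in common, decide on membership; 9 non-hydrogen atoms is the largest member's size.

What is the starting molecule? You are looking at one open chain, and at its centre C5 and C8 are joined by a single bond. C5 carries N7 and, through a double bond, a terminal methylene group. N7 is double-bonded in turn to a nitrogen that bears a hydrogen. C8 carries an amino group and a double bond to N6, and N6 bears a methyl group. What has to happen at these four atoms? N7 changes its partner: C5-N7 breaks, and N7-N6 forms in the same step. C8-C5 rises to a double bond, and C8-N6 drops to a single bond. At the saddle point, N7, C5, C8 and N6 form a ring of four atoms. And what is new in the product? N6 now bears N7, C8 and its methyl group, giving a chain of three nitrogens. C5 bears two double bonds, one to C8 and one to its methylene carbon, in an allene unit, and C8 bears the amino group, N6 and that double bond.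

B3LYP-D3(BJ)/def2-SVP, gas phase, for energies, geometries and harmonic frequencies alike; in this class one molecule passes through the saddle point, and both barriers count from the minimum at the reactant end of the path. No vibration is ever at rest; what all of them keep at absolute zero is the zero-point energy, and its change enters the barrier. This step's barrier: 74.3 kcal/mol in electronic energy, 71.1 kcal/mol with zero-point energy; the correction is -3.2 kcal/mol. Four in five of 56 counted steps of the class show a correction from -2.8 kcal/mol to -1.5 kcal/mol, median -2.1 kcal/mol; this step's correction lies under that range. For a further step of the class: its electronic barrier less 2.1 kcal/mol, margin 0.7 kcal/mol: enough in at least four of five counted steps. Applied here the rule yields 72.2 kcal/mol, the calculation 71.1 kcal/mol; that leaves 1.1 kcal/mol, which is outside the margin. B3LYP-D3(BJ)/def2-SVP puts this step's electronic barrier too low: on the same geometries ωB97M-V/def2-TZVP gives 84.0 kcal/mol.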